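How close do two carbons have to come at the saddle point when an aryl radical reaches for the tip of its own allyl group, and what does that closeness cost?

We put the reaction on the board: `CCOC(=O)C1[C@@H](c2[c:2]c(ccc2O)OC[CH:6]=[CH2:8])NC(=S)NC=1C>>c12OC[CH:6][CH2:8][c:2]1c(c(O)cc2)[C@H]1NC(NC(=C1C(OCC)=O)C)=S`.

The reaction is a six-membered ring closure by an aryl radical onto an allyl group.

Which bonds have to change? C2 is the aromatic carbon that carries the radical, and C8 is the terminal methylene carbon of the allyl group. One new bond has to form, C8-C2, and nothing has to break. C8-C6 drops to a single bond. In the product, C6 carries the radical centre and is bonded to C8 and to the methylene group next to oxygen.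

What sits beside C2? One neighbouring aromatic carbon holds the ether oxygen of the allyl group. The other holds the nitrogen ring with its thiocarbonyl group.

So we ask two things of the transition state: how far apart are C8 and C2, and what has happened to the double bond? The optimised structure shows C8-C2 at 2.29 Å at the transition state and C8-C6 at 1.35 Å at the transition state. Beside these we set C8-C6 at 1.32 Å at the reactant end, then C8-C6 at 1.49 Å at the product end and C8-C2 at 1.51 Å at the product end of the path.

Now the energy, and how we read it: barriers start from the minimum at the start of the path, in gas-phase electronic energy. The source of both geometries and energies is a neural network potential, OrbMol v2.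

How high is the climb? The calculation gives a barrier of 6.8 kcal/mol. The barrier rests on a single starting conformer.

And what is the balance of the whole step? For the ring closure we compute a reaction energy that comes to -33.6 kcal/mol between the two end minima. The potential approximates ωB97M-V in def2-TZVPD.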